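`O=[C:9]1[C@H:1]2[C:7](c3ccccc3)=[CH:2][C@@H:3]([O:4]1)[CH:6]=[C:8]2C(F)(F)F`

Three bridges span the two bridgehead carbons C1 and C3 of this bicycle, `O=[C:9]1[C@H:1]2[C:7](c3ccccc3)=[CH:2][C@@H:3]([O:4]1)[CH:6]=[C:8]2C(F)(F)F`. C1 bears a hydrogen, and its three ring bonds run to C9, C7 and C8. C9 is the carbonyl carbon, and it is joined to the ring oxygen O4, which in turn is joined to C3. C7 bears the phenyl group and is double-bonded to C2. C8 bears the trifluoromethyl group and is double-bonded to C6. C2 and C6 each carry a hydrogen and are both joined to C3, which carries a hydrogen of its own. So the two alkene carbons with substituents stand next to C1, while the two that carry hydrogen stand next to C3.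

As drawn, the step reads `O=[C:9]1[C@H:1]2[C:7](c3ccccc3)=[CH:2][C@@H:3]([O:4]1)[CH:6]=[C:8]2C(F)(F)F>>O=[C:9]=[O:4].FC(F)(F)[c:8]1[cH:1][c:7](-c2ccccc2)[cH:2][cH:3][cH:6]1`. As drawn, from left to right, this step is a retro-Diels-Alder loss of carbon dioxide from the bicyclic adduct of a 2-pyrone and an alkyne. Two bonds break, C1-C9 and C3-O4, one at each bridgehead. C9 leaves with O4 and its carbonyl oxygen as `O=[C:9]=[O:4]`, and O4-C9 rises to a double bond. The carbons C1, C7, C2, C3, C6 and C8 stay in one ring, `FC(F)(F)[c:8]1[cH:6][cH:3][cH:2][c:7](-c2ccccc2)[cH:1]1`, with the phenyl group on C7, the trifluoromethyl group on C8 and C1 between them.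

What the bonds and the energy do on the way is a matter for the calculation. The level is B3LYP-D3(BJ)/def2-SVP in the gas phase and the energies are given in electronic energy, unless something else is named; a barrier is counted from the minimum at the reactant end of the path. By bond order is meant the Wiberg bond order in the IAO basis.

Look at the two bridgehead bonds C1-C9 and C3-O4. At 23% of the stretch of the path in which the bonds change the electronic energy at B3LYP-D3(BJ)/def2-SVP in the gas phase is 12.3 kcal/mol above the minimum at the reactant end of the path, with C1-C9 at 1.64 Å (bond order 0.78), C3-O4 at 1.82 Å (0.60).

Where does the transition state lie? The transition state lies at 35% of the stretch of the path in which the bonds change.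

How far have the two breaking bonds come there? The two breaking bonds have made 38% of their change in bond order at the transition state, on average: by that measure (under 40% early, over 60% late) it is early; where it lies on the way, in per cent of the stretch, is another measure.

How high does the path go? The step has a barrier in electronic energy above the minimum at the reactant end of the path at B3LYP-D3(BJ)/def2-SVP in the gas phase that comes to 14.0 kcal/mol. Beside it stands a barrier in electronic energy above the minimum at the reactant end of the path at ωB97M-V/def2-TZVP//B3LYP-D3(BJ)/def2-SVP in the gas phase that comes to 19.2 kcal/mol.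

Do C1-C9 and C3-O4 break together or one after the other? Along the path C3-O4 changes before C1-C9. C3-O4 reaches half of its change at 35% of the stretch of the path in which the bonds change, and C1-C9 reaches half of its change at 53% of that stretch.

Turn once more to C1-C9 and C3-O4, on the stretch beyond the transition state. At 74% of the stretch of the path in which the bonds change the electronic energy at B3LYP-D3(BJ)/def2-SVP in the gas phase is 5.8 kcal/mol below the minimum at the reactant end of the path, with C1-C9 at 2.10 Å (bond order 0.22), C3-O4 at 2.24 Å (0.07). The point at 74% of that stretch is not the path's end: its energy stands 47.1 kcal/mol above the minimum at the product end of the path. The step as a whole has a reaction energy in electronic energy between the minima at the two ends of the path at B3LYP-D3(BJ)/def2-SVP in the gas phase that comes to -52.9 kcal/mol.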